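Bonds to make and change in `C=C[C:6]#[N+:2][O-:5].CN(C)/[CH:9]=[CH:8]/C#N>>C=C[C:6]1=[N:2][O:5][C@@H:9](N(C)C)[C@@H:8]1C#N`: C6-C8 and O5-C9 are the new ones, C6-N2 drops to a double bond, and C8-C9 drops to a single bond. Nothing breaks outright. N2-O5 is a single bond in both drawings.

Now the partners, one at a time. `C=C[C:6]#[N+:2][O-:5]` is a nitrile oxide with a vinyl group on its carbon: the chain runs C6, N2, O5, with C6 triple-bonded to N2, a formal plus charge on N2 and a formal minus charge on O5. The vinyl double bond is drawn unchanged on the product side, so I can leave it out of the bookkeeping. `CN(C)/[CH:9]=[CH:8]/C#N` is an alkene with one substituent on each carbon: C9 carries the dimethylamino group, C8 carries the cyano group, and the two groups stand trans across C8-C9. Each of these carbons also keeps its one hydrogen. The cyano group is a spectator in the drawing: its triple bond stands on both sides.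

Which end of the chain goes to which carbon? The product `C=C[C:6]1=[N:2][O:5][C@@H:9](N(C)C)[C@@H:8]1C#N` settles that: O5 is bonded to C9, the carbon with the dimethylamino group, and C6 is bonded to C8, the carbon with the cyano group. Its ring has five members, C6, N2, O5, C9 and C8, with C6-N2 as the one double bond inside it. C8 and C9 are both stereocentres as drawn. N2 stays between C6 and O5.

The step has one transition state, and at that saddle point the reacting atoms form a ring of five atoms. How high is that pass?

No structure was relaxed in a solvent: each number there rests on single points at the gas-phase geometries and is set against the gas phase; energies are electronic, at B3LYP-D3(BJ)/def2-SVP, the barrier counted from the complex of the two partners; 0.5 kcal/mol or less counts as about the same. The calculation gives this step a barrier of 18.1 kcal/mol in the gas phase. In the conductor-like model acetonitrile lowers the barrier by 3.1 kcal/mol and toluene lowers it by 1.7 kcal/mol. In SMD acetonitrile lowers the barrier by 2.7 kcal/mol and toluene lowers it by 0.2 kcal/mol: the second counts as about the same as in the gas phase. Between the conductor-like model and SMD the barrier differs most for toluene: by 1.5 kcal/mol, SMD's being the higher. By charge is meant the IAO charge. The labelled atoms are the carbon C6, nitrogen N2 and oxygen O5 of the nitrile oxide and the two alkene carbons C8 and C9; at them C6-C8 and O5-C9 form, C6-N2 drops to a double bond and C8-C9 drops to a single bond. At the transition state the labelled atoms bear 0.17 e less charge, signs aside, than at the reactant end of the path. In every 100 steps computed alike whose labelled atoms bear over 0.10 e less charge, signs aside, at the transition state, acetonitrile in the conductor-like model lowers the barrier in 31, raises it in 32 and leaves it about the same in 37: this step belongs to the 31 with the lower barrier; in SMD acetonitrile lowers this step's barrier.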